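Which bonds have to be made and which broken, between which labelled atoms, in `[CH:2]#[N+:4][S-:9].CO[C@@H](C)[CH:7]=[O:5]>>CO[C@@H](C)[C@H:7]1[S:9][N:4]=[CH:2][O:5]1`?

As drawn, from left to right, this step is a 1,3-dipolar cycloaddition of a nitrile sulfide to a carbonyl group.

C2-O5 and S9-C7 are the two new bonds. No bond breaks. C2-N4 goes from triple to double, and O5-C7 drops to a single bond.

What are the two molecules on the left? One is the nitrile sulfide: C2 carries one hydrogen and the triple bond to N4, N4 bears the positive formal charge, and S9, joined to N4, bears the negative one. The other is an aldehyde: C7 carries one hydrogen and the double bond to O5, and its remaining neighbour is a stereogenic carbon with a methoxy group and a methyl group.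

What stands on the right? One molecule with no formal charges, built on a five-membered ring of two carbons, one oxygen, one nitrogen and one sulfur. C7 is a stereogenic centre as drawn, bound to O5, S9, its hydrogen and the side chain.

All energies are electronic energies in the gas phase; reaction energies are differences between the separate, relaxed molecules of the two sides; the geometries come from B3LYP-D3(BJ)/def2-SVP and stay the same at both levels.

This step's reaction energy reads -37.7 kcal/mol at B3LYP-D3(BJ)/def2-SVP and -35.5 kcal/mol at B3LYP-D3(BJ)/def2-TZVP; the shift is +2.2 kcal/mol.

Among the 63 steps counted for this class, shifts run from +2.2 kcal/mol to +3.5 kcal/mol in eight cases of ten, with a median of +2.9 kcal/mol; among those counted, this step lies at the lower end of that span.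

As to a further step of the class, the reaction energy at B3LYP-D3(BJ)/def2-TZVP is estimated as the one at B3LYP-D3(BJ)/def2-SVP plus 2.9 kcal/mol, give or take 0.7 kcal/mol (how far the span above reaches from its median); what the margin covers is the shift's spread among the counted steps, not the error of either level.

On this step: -37.7 kcal/mol plus 2.9 kcal/mol gives -34.8 kcal/mol, against -35.5 kcal/mol at B3LYP-D3(BJ)/def2-TZVP, 0.7 kcal/mol away, inside the margin.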